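Take the reaction as drawn: `CC(C)(C)C(=O)N1CCN(C(=O)/[CH:5]=[CH:8]/c2ccccc2F)C1=O.C1[CH:6]=[CH:4][CH:3]=[CH:1]1>>CC(C)(C)C(=O)N1CCN(C(=O)[C@H:5]2[C@H:8](c3ccccc3F)[C@H:6]3C[C@@H:1]2[CH:3]=[CH:4]3)C1=O`. What sits on the reacting atoms? C5 carries a carbonyl group, and that carbonyl is bound to a nitrogen of a five-membered ring. The same ring bears a second carbonyl group, and its other nitrogen carries a pivaloyl group. C8, at the far end of the alkene, carries a phenyl ring with a fluorine on it. In the cyclopentadiene, C1 and C6 are joined through a methylene carbon, and C3 and C4 lie between them on the other side of the ring.

What has to change? C8-C6 forms and C5-C1 forms. C5-C8 becomes a single bond, C6-C4 and C3-C1 each drop to a single bond, and C4-C3 rises to a double bond. In kind, the step is a Diels-Alder reaction.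

What could you foresee from this? The forecaster had the drawings, the bonds that change, the method and what was asked, and no number. The forecaster reasoned that the imide carbonyl on C5 would make C8 the more electrophilic end. It expected C8-C6 to be the shorter forming bond. The forecaster reasoned that the fluorophenyl group on C8 would pull the other way through conjugation with the alkene. The forecaster concluded that the two forming bonds should be clearly unequal, though not severely so. For the barrier, the forecaster reasoned that the attraction between the bound partners would be partly given up at the transition state. It expected the aryl group on C8 to raise the barrier by costing conjugation. The forecaster thought the imide carbonyl would lower the barrier slightly.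

Now to the calculation. A neural network potential named OrbMol v2 produced both geometries and energies. The potential aims to copy ωB97M-V with def2-TZVPD. A small network taught on like steps at the potential's target DFT level corrected both geometries and energies. Barriers count from the partners' complex, in gas-phase electronic energy. Bond orders (Wiberg) and charges stem from GFN2-xTB.

What does the transition state look like? C5-C1 at the saddle point, 2.22 Å, is longer than C8-C6, 2.17 Å. The blind forecast of 2.12 Å for C8-C6 in the transition state ended up 0.05 Å too short. On the partner bond, the forecast of 2.36 Å for C5-C1 ended up 0.14 Å too long.

And the bond orders? The forming bonds carry a C8-C6 bond order of 0.34 and a C5-C1 bond order of 0.31. The alkene of the substrate carries a C5-C8 bond order of 1.42. Around the diene carbons you read a C6-C4 bond order of 1.44, a C4-C3 bond order of 1.41 and a C3-C1 bond order of 1.46.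

Which partner gives electrons? The cyclopentadiene has given up electron density at the transition state, and the substrate has taken up electron density at the transition state.

What is the barrier? The computation gives a barrier of 20.5 kcal/mol. The blind forecast of 21.0 kcal/mol for the barrier was 0.5 kcal/mol too high. The barrier starts from one conformer and arrangement of the partners, and a lower one may exist.

Where does the step come out? On the far side of the barrier you meet a -23.3 kcal/mol reaction energy from one end of the path to the other. The carbonyl group on the alkene lies away from the diene (exo), and the other approach is not told here.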